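Can you walk me through what this step does to its atoms, from the two molecules to the one?

Start with the groups on the reacting atoms, which the drawing shows: `C/[N:4]=[N+:8](\C)[N-:3]C1CC1.FC(F)[C:1]#[CH:5]>>C[N:4]1[N:8](C)[N:3](C2CC2)[CH:5]=[C:1]1C(F)F`.

As drawn, from left to right, this step is a 1,3-dipolar cycloaddition of an azimine to an alkyne.

The azimine `C/[N:4]=[N+:8](\C)[N-:3]C1CC1` is an open chain of three nitrogens. Its end atom N4 bears a methyl group, and its other end atom N3 bears a cyclopropyl group, a ring of three carbons. The middle atom N8 bears the second methyl group. N4 is joined to N8 by a double bond, N8 carries the formal positive charge and N3 the formal negative charge. The alkyne `[CH:5]#[C:1]C(F)F` has a triple bond between C1 and C5, with a difluoromethyl group on C1 and a hydrogen on C5.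

Now read across to the product side, where each end of the azimine is bonded to one alkyne carbon. N4-C1 is a new bond, and N3-C5 is a new bond. The N4-N8 double bond drops to a single bond. C1-C5, a triple bond in the alkyne, is a double bond in the product. The product `C[N:4]1[C:1](C(F)F)=[CH:5][N:3](C2CC2)[N:8]1C` is one molecule with a five-membered ring made of N4, N8, N3, C5 and C1. The formal charges on N8 and N3 are gone, and the product is drawn neutral.

For both reaction energies the reactant side's energy is taken off the product side's: a difference between the separate, relaxed molecules of the two sides; everything here is at B3LYP-D3(BJ)/def2-SVP in the gas phase, the geometries and harmonic frequencies too; in this class two molecules become one.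

In electronic energy the reaction energy is -60.0 kcal/mol, with zero-point energy -56.0 kcal/mol: this step's correction comes to +4.0 kcal/mol.

The correction is a change in zero-point energy, the energy that every vibration keeps even at absolute zero: one molecule made from two has more vibrations than the two had together.

Leaving the class aside and counting all 22,029 computed steps in which two molecules become one, none larger than 28 non-hydrogen atoms, the correction has a median of +4.5 kcal/mol, and four in five lie between +3.4 kcal/mol and +5.6 kcal/mol; for a step whose class is not counted, that gives: electronic reaction energy plus 4.5 kcal/mol, margin 1.1 kcal/mol. That count is mostly of cycloadditions, though, and a whole class of any kind can lie outside its margin.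

In this class by itself 413 steps are counted: a median correction of +4.1 kcal/mol, with four in five from +3.6 kcal/mol to +4.5 kcal/mol; this step's own correction lies inside that range.

For a further step of the class: add 4.1 kcal/mol to its electronic reaction energy to obtain the one with zero-point energy; margin 0.5 kcal/mol, as far as that range reaches from the median; a margin here is on the correction alone, not on the reaction energy's own accuracy.

For this step the count of molecules alone leads to -55.5 kcal/mol, the calculation to -56.0 kcal/mol: a gap of 0.5 kcal/mol, inside the count's margin of 1.1 kcal/mol.

Worked with the class's median, -60.0 kcal/mol plus 4.1 kcal/mol comes to -55.9 kcal/mol, 0.1 kcal/mol from the computed -56.0 kcal/mol, inside the class's margin of 0.5 kcal/mol; here the class's rule comes nearer.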